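Let us start with what stands on the board. The reactant `NN1C=[C:4](N)[C:8]1(N)[N:1]=[C:3]=O` is a four-membered ring made of the ring nitrogen, an unlabelled carbon, C4 and C8. The ring nitrogen bears an amino group. C4 carries an amino group and is doubly bonded to the unlabelled ring carbon. C8 is the saturated corner: it holds an amino group of its own and, through N1, the isocyanate group, whose central carbon is C3. The product `Nn1c[c:4](N)[c:3](=O)[n:1][c:8]1N` is a six-membered ring in which N1 and C3 now sit between C8 and C4, and C3 keeps its oxygen as a ring carbonyl.

So we can name the changes from the drawings alone. C3-C4 forms. C8-C4 breaks. The two atoms of the side chain are thereby taken into the ring, and at the saddle point the reacting atoms N1, C3, C4 and C8 form a ring of four atoms.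

We write down the bookkeeping once: unless something else is named, an energy here is an electronic energy at B3LYP-D3(BJ)/def2-SVP in the gas phase, and a barrier is counted from the minimum at the reactant end of the path. The saddle point and the minima on both sides were optimised there, and every other level is a single point on those geometries.

How high is the climb for this ring expansion, and where does the path end? The calculation gives a 28.5 kcal/mol barrier in electronic energy above the minimum at the reactant end of the path at B3LYP-D3(BJ)/def2-SVP in the gas phase. For the other end of the path it gives a -49.4 kcal/mol reaction energy in electronic energy between the minima at the two ends of the path at B3LYP-D3(BJ)/def2-SVP in the gas phase.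

How much do these numbers move when we change the level? We take the closest relative by name next, and the calculation gives a 29.0 kcal/mol barrier in electronic energy above the minimum at the reactant end of the path at B3LYP/def2-SVP//B3LYP-D3(BJ)/def2-SVP in the gas phase. As for the shift, in electronic energy in the gas phase, the change from B3LYP-D3(BJ)/def2-SVP to B3LYP/def2-SVP//B3LYP-D3(BJ)/def2-SVP moves the barrier, counted from the minimum at the reactant end of the path, by 0.5 kcal/mol, which counts as about the same. The reaction energy there comes out as a -48.8 kcal/mol reaction energy in electronic energy between the minima at the two ends of the path at B3LYP/def2-SVP//B3LYP-D3(BJ)/def2-SVP in the gas phase.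

Then we go to the remaining level, where the calculation gives a 30.5 kcal/mol barrier in electronic energy above the minimum at the reactant end of the path at ωB97M-V/def2-TZVP//B3LYP-D3(BJ)/def2-SVP in the gas phase. It also gives a -44.4 kcal/mol reaction energy in electronic energy between the minima at the two ends of the path at ωB97M-V/def2-TZVP//B3LYP-D3(BJ)/def2-SVP in the gas phase. Against the level of the geometries, in electronic energy in the gas phase, the change from B3LYP-D3(BJ)/def2-SVP to ωB97M-V/def2-TZVP//B3LYP-D3(BJ)/def2-SVP raises the barrier, counted from the minimum at the reactant end of the path, by 2.0 kcal/mol.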